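At the reactant end of the path lie the two partners of this step: `O=C1CC[N+:9](=[CH2:3])[N-:4]1.COC(OC)[CH:7]=[CH2:2]>>COC(OC)[C@H:7]1[CH2:3][N:9]2CCC(=O)[N:4]2[CH2:2]1`.

As drawn, from left to right, this step is a 1,3-dipolar cycloaddition of an azomethine imine to an alkene.

One partner, `[CH2:3]=[N+:9]1CCC(=O)[N-:4]1`, is a five-membered ring with two adjacent nitrogens and a carbonyl group. N9 carries the formal positive charge and a double bond to the methylene carbon C3. N4 carries the formal negative charge and is joined to N9 and to the carbonyl carbon. C3, N9 and N4 make up the three-atom unit of the dipole, with N9 as its middle atom and C3 and N4 as its ends. The other partner, `[CH2:2]=[CH:7]C(OC)OC`, is an alkene: C2 is its terminal carbon, and its inner carbon C7 bears the dimethoxymethyl group.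

Comparing the two sides of the arrow, two bonds form, C3-C7 and N4-C2. C3-N9 drops to a single bond, and C7-C2 drops to a single bond. In the product neither N4 nor N9 bears a formal charge. The drawn product holds two five-membered rings that share one nitrogen-nitrogen bond, and the new ring runs through C7, C3, N9, N4 and C2. The transition state on this path is endo, with the dimethoxymethyl group as the reference group on the alkene.

Two conventions apply to all that comes next. Unless something else is named, an energy here is an electronic energy at B3LYP-D3(BJ)/def2-SVP in the gas phase and a barrier is counted from the complex of the two partners. Likewise, the charges are IAO charges and the bond orders are of Wiberg's kind, in the IAO basis.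

Take the atom pairs C3 with C7 and N4 with C2: once 25% of the stretch of the path in which the bonds change lies behind, the electronic energy at B3LYP-D3(BJ)/def2-SVP in the gas phase has come to 7.1 kcal/mol above the complex of the two partners; C3-C7 measures 2.53 Å (bond order 0.13), N4-C2 measures 2.43 Å (0.13).

On the way to the new bonds C3-C7 and N4-C2, where does the transition state lie? The transition state is reached at 49% of the stretch of the path in which the bonds change.

How high is the barrier to joining C3 to C7 and N4 to C2? The calculation gives a barrier of 11.2 kcal/mol above the complex of the two partners, in electronic energy at B3LYP-D3(BJ)/def2-SVP in the gas phase. Beside it stands a barrier of 14.9 kcal/mol above the complex of the two partners, in electronic energy at ωB97M-V/def2-TZVP//B3LYP-D3(BJ)/def2-SVP in the gas phase.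

How far have the bond changes that join C3 to C7 and N4 to C2 come at the transition state? Judged by how far the bond changes have come at the transition state, 36% on average (under 40% early, over 60% late), the transition state is early; the per cent of the stretch says where it lies on the way, which is another measure. Along the path the bonds change in one stage.

Turn once more to C3-C7 and N4-C2: once 96% of the stretch of the path in which the bonds change lies behind, the electronic energy at B3LYP-D3(BJ)/def2-SVP in the gas phase has come to 19.7 kcal/mol below the complex of the two partners; C3-C7 measures 1.60 Å (bond order 0.94), N4-C2 measures 1.62 Å (0.89).

The point at 96% of that stretch is not the path's end: its energy stands 15.4 kcal/mol above the minimum at the product end of the path. The step carries a reaction energy of -35.1 kcal/mol between the minima at the two ends of the path, in electronic energy at B3LYP-D3(BJ)/def2-SVP in the gas phase.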